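In `[CH:5]#[N+:9][NH-:3].CN(C)[C:4]#[N:2]>>CN(C)[c:4]1[nH:3][n:9][cH:5][n:2]1`, the bonds to be made are C5-N2 and N3-C4. As drawn, from left to right, this step is a 1,3-dipolar cycloaddition of a nitrile imine to a nitrile. No bond breaks as drawn. The nitrile imine `[CH:5]#[N+:9][NH-:3]` is an open chain of three atoms: C5 carries one hydrogen and a triple bond to N9, which bears the formal positive charge, and N9 is joined to N3, which carries one hydrogen and the formal negative charge. The nitrile `CN(C)[C:4]#[N:2]` has a triple bond between C4 and N2, and C4 carries a dimethylamino group. The product `CN(C)[c:4]1[nH:3][n:9][cH:5][n:2]1` is a neutral five-membered ring of C4, N3, N9, C5 and N2, with three nitrogen atoms and two carbon atoms. C5-N9 and N2-C4, triple on the reactant side, are double in a drawing of the ring with localised bonds. In the ring, N3 is the one nitrogen with a hydrogen. The geometries come from B3LYP-D3(BJ)/def2-SVP and stay the same at both levels; all energies are electronic energies in the gas phase; by reaction energy is meant the difference between the separate, relaxed molecules of the two sides. From B3LYP-D3(BJ)/def2-SVP to B3LYP-D3(BJ)/def2-TZVP this step's reaction energy goes from -85.9 kcal/mol to -77.5 kcal/mol: the reaction energy shifts by +8.4 kcal/mol. Among the 63 steps counted for this class, the shift has a median of +9.2 kcal/mol, eight of ten from +8.1 kcal/mol to +10.5 kcal/mol; this step is among those counted and lies inside that span. For a further step in this class, the reaction energy at B3LYP-D3(BJ)/def2-TZVP is estimated as the one at B3LYP-D3(BJ)/def2-SVP plus 9.2 kcal/mol, usually to within 1.3 kcal/mol, that span's farthest reach from its median; such a margin covers the move from one level to the other and says nothing of the error left at the second. This step by the rule: -85.9 kcal/mol plus 9.2 kcal/mol comes to -76.7 kcal/mol, where B3LYP-D3(BJ)/def2-TZVP gives -77.5 kcal/mol; the two values lie 0.8 kcal/mol apart, inside the margin.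

How often such an estimate holds was counted on some computed cases of the class; for further cases it may hold less often.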